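`C1CC1[NH2+:5][BH3-:6].COC[CH:8]=[O:3]>>C1CC1[NH:5][BH2:6].COC[CH2:8][OH:3]`

`CCC[NH2+:5][BH3-:6].COC[CH:8]=[O:3]>>CCC[NH:5][BH2:6].COC[CH2:8][OH:3]`

One class holds both reactions shown: taken from left to right as drawn, either one is a transfer of two hydrogens from an amine borane to a carbonyl group.

The cyclopropyl member and the propyl member start from the same carbonyl partner, an aldehyde with C8 as its carbonyl carbon, O3 as its oxygen and a methoxy group on the neighbouring carbon. On the left-hand side of each reaction this partner stands beside an amine borane, in which N5 and B6 are bonded to each other, N5 bears H5 and a formal positive charge, and B6 bears H6 and a formal negative charge. The right-hand side of each holds two neutral molecules: an alcohol, with the former H6 on C8 and the former H5 on O3, and a boron-nitrogen compound with one hydrogen on N5 and two on B6. H5-O3 forms and H6-C8 forms. H5-N5 breaks and B6-H6 breaks. C8-O3 drops to a single bond. The one group that is changed is the substituent on N5: a three-membered carbon ring in the cyclopropyl member, an open chain of three carbons in the propyl member. On both sides it sits directly on N5, an atom whose bonds change, and it stands in the molecule that holds B6, apart from the one that holds C8 and O3.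

Both reaction energies are defined alike: the difference between the separate, relaxed molecules of the two sides, with the left-hand side subtracted; a difference of 1.0 kcal/mol or less is too close to call; above that, the lower reaction energy is the more negative or less positive one; the reaction energies compared are electronic ones, for the gas phase; the same structures, those optimised at B3LYP-D3(BJ)/def2-SVP, are used at both levels.

At B3LYP-D3(BJ)/def2-SVP the cyclopropyl member shows a reaction energy of -25.5 kcal/mol, the propyl member one of -24.9 kcal/mol: a difference of 0.6 kcal/mol, too close to call.

Taken at ωB97M-V/def2-TZVP, the reaction energy is -26.8 kcal/mol in the cyclopropyl member's case and -25.7 kcal/mol in the propyl member's; the difference comes to 1.1 kcal/mol, and the lower value belongs to the cyclopropyl member.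

The difference, the propyl member's reaction energy less the cyclopropyl member's, is itself a reaction energy: that of a formal exchange, the propyl member's reaction run forwards and the cyclopropyl member's run backwards.

Putting ωB97M-V/def2-TZVP in place of B3LYP-D3(BJ)/def2-SVP shifts the cyclopropyl member's reaction energy by -1.3 kcal/mol and the propyl member's by -0.8 kcal/mol; that takes the difference from +0.6 kcal/mol to +1.1 kcal/mol: a change of 0.5 kcal/mol.

Within the class (271 counted pairs from 249 reactions), a reaction energy shifts by 1.7 kcal/mol in the median, a difference by 0.5 kcal/mol (sizes only); eight in ten differences change by 1.3 kcal/mol at most; for the 198 pairs that can be ranked at B3LYP-D3(BJ)/def2-SVP, the ranking at ωB97M-V/def2-TZVP is the same in 183, reversed in none and too close to call in 15; this pair was itself counted.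

For a pair of the class that was not counted, no correction is applied: the difference at B3LYP-D3(BJ)/def2-SVP is taken over at ωB97M-V/def2-TZVP, and eight times out of ten that misses by 1.3 kcal/mol or less; of the 198 ranked pairs the ranking survives in 183; one reaction energy alone shifts by 1.7 kcal/mol in the median, at least double the 0.5 kcal/mol of a difference; what is measured is the change of level, not the error of either level.

This pair's own difference changes by 0.5 kcal/mol between the two settings, within the rule's 1.3 kcal/mol; at B3LYP-D3(BJ)/def2-SVP no lower member can be named, while at ωB97M-V/def2-TZVP the cyclopropyl member lies lower.

How often such an estimate holds was counted on some computed cases of the class; for further cases it may hold less often.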